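The reactant `C1[C@H]2[N:2]1[CH2:5]C21CC1` is a small polycyclic amine. N2 is a bridgehead nitrogen shared by a three-membered ring and a four-membered ring. C5 is a methylene carbon of the four-membered ring, bonded directly to N2 on one side and to a spiro carbon on the other, and that spiro carbon also belongs to a cyclopropane. H5 is one of the hydrogens on C5.

Which bonds must change? The labelled reaction is `C1CC12[C@H]1C[N:2]1[CH2:5]2>>C1CC12[C@H]1C[NH+:2]1[CH-:5]2`. C5-H5 breaks and N2-H5 forms. The carbon-nitrogen bond between the two reacting atoms stays, so C5, N2 and H5 make up a ring of three atoms at the transition state. The product `[CH-:5]1[NH+:2]2C[C@@H]2C12CC2` is drawn with a positive formal charge on N2 and a negative one on C5.

What would one expect from the drawings alone? The forecaster reasoned that a hydrogen moving between two directly bonded atoms should pass through a tight three-centre arrangement with poor overlap. It reasoned that such a shift should be costly, and that a charge-separated product with no surroundings to steady it should lie high above the amine. The forecaster thought that the neighbouring cyclopropane could help the carbanion a little, and that this should take something off the cost. The forecaster expected the bond to carbon to give way before the bond to nitrogen is made. It expected a transition state that looks like the ylide, and it expected a single passage with no resting place on the way.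

Now the path itself, and two conventions for it. For the energies, what follows is electronic energy at B3LYP-D3(BJ)/def2-SVP in the gas phase wherever nothing else is named, with each barrier counted from the minimum at the reactant end of the path. For the bonds, bond orders are Wiberg bond orders in the IAO basis and charges are IAO charges.

Where does H5 stand near the start of the stretch? The calculation gives a point there: 9% into the stretch of the path in which the bonds change, the electronic energy at B3LYP-D3(BJ)/def2-SVP in the gas phase stands at 44.9 kcal/mol above the minimum at the reactant end of the path; N2-H5 is 1.51 Å long (bond order 0.06), C5-H5 is 1.14 Å long (0.86).

The next thing to look at is H5 on the nitrogen side of the ring. In the calculation, 79% into that stretch the energy stands at 84.6 kcal/mol; N2-H5 is 1.06 Å long (bond order 0.71), C5-H5 is 1.67 Å long (0.15).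

Where between these points is the top? According to the calculation, the transition state comes at 66% of the stretch of the path in which the bonds change. On its position, the blind forecast that the transition state would be late holds: judged by how far the bond changes have come, the transition state is late.

Do the two bonds change one after the other? By the calculation, C5-H5 is half changed at 49% of the stretch of the path in which the bonds change, and N2-H5 is half changed at 52% of that stretch. On the sequence, the blind forecast that C5-H5 would change before N2-H5 along the path stays open: the calculation does not settle it.

Does the path pause anywhere? On its shape, the forecast that the path would run in one stage holds: the path has a single stage.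

How high is the top? The calculation gives an 86.8 kcal/mol barrier in electronic energy above the minimum at the reactant end of the path at B3LYP-D3(BJ)/def2-SVP in the gas phase. A single-point energy on the same geometries gives an 88.3 kcal/mol barrier in electronic energy above the minimum at the reactant end of the path at ωB97M-V/def2-TZVP//B3LYP-D3(BJ)/def2-SVP in the gas phase. As for the height, the blind forecast of 62.0 kcal/mol for the barrier in electronic energy above the minimum at the reactant end of the path at B3LYP-D3(BJ)/def2-SVP in the gas phase came out 24.8 kcal/mol too low.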